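What sits on the reacting atoms? The drawing has to answer that before any number does: `C[S@@:3](=O)c1ncco1.C1CC1[C:6](=[O:1])[O:4][OH:5]>>C[S:3](=O)(c1ncco1)=[O:5].C1CC1[C:6]([OH:1])=[O:4]`. S3 carries a methyl group, an oxygen that stays on it, and a carbon of a five-membered ring holding one nitrogen and one oxygen. In the other molecule, C6 bears a three-membered carbon ring, the doubly bonded O1 and the singly bonded O4, and O4 is joined to O5, which carries H5.

What must change to get from left to right? S3-O5 forms and O5-O4 breaks, O5-H5 breaks and H5-O1 forms. On the acid side, C6-O1 drops to a single bond and O4-C6 rises to a double bond.

As drawn, from left to right, this step is an oxidation of a sulfoxide to a sulfone by a peracid. The barrier is computed for the neutral sulfoxide and the neutral peracid in the gas phase, so it gives no rate, and this step alone does not show how a sulfoxide compares with its sulfide.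

A sceptic next asks where the structures come from, since every energy rests on them. The saddle point and the minima on both sides were optimised at B3LYP-D3(BJ)/def2-SVP, and each other level named here is a single point on those structures. The setting, unless another is named: electronic energy, B3LYP-D3(BJ)/def2-SVP, the gas phase, with a barrier measured from the separated molecules.

How high is the barrier at the level of the structures themselves? The calculation gives a barrier of 10.0 kcal/mol in electronic energy above the separated molecules at B3LYP-D3(BJ)/def2-SVP in the gas phase. And what separates the two sides of the reaction? Here the answer is a reaction energy of -50.4 kcal/mol in electronic energy between the separate, relaxed molecules of the two sides at B3LYP-D3(BJ)/def2-SVP in the gas phase.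

Is that barrier a property of the step, or a property of one level? Only other levels can answer, so each has to be asked in turn, with the same two questions.

What does another functional with the same basis set say? The single point at this new level yields a barrier of 12.9 kcal/mol in electronic energy above the separated molecules at PBE0-D3(BJ)/def2-SVP//B3LYP-D3(BJ)/def2-SVP in the gas phase. For the two sides it has a reaction energy of -54.5 kcal/mol in electronic energy between the separate, relaxed molecules of the two sides at PBE0-D3(BJ)/def2-SVP//B3LYP-D3(BJ)/def2-SVP in the gas phase. Set against B3LYP-D3(BJ)/def2-SVP, PBE0-D3(BJ)/def2-SVP//B3LYP-D3(BJ)/def2-SVP raises the barrier, counted from the separated molecules, by 2.9 kcal/mol; both barriers are in electronic energy in the gas phase.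

And if that functional stays while the basis set is exchanged? Then the barrier comes out as a barrier of 13.5 kcal/mol in electronic energy above the separated molecules at PBE0-D3(BJ)/def2-TZVP//B3LYP-D3(BJ)/def2-SVP in the gas phase. The two sides stand at a reaction energy of -69.0 kcal/mol in electronic energy between the separate, relaxed molecules of the two sides at PBE0-D3(BJ)/def2-TZVP//B3LYP-D3(BJ)/def2-SVP in the gas phase. Set against B3LYP-D3(BJ)/def2-SVP, PBE0-D3(BJ)/def2-TZVP//B3LYP-D3(BJ)/def2-SVP raises the barrier, counted from the separated molecules, by 3.5 kcal/mol; both barriers are in electronic energy in the gas phase.

Two levels are still open, each with a functional and a basis set of its own. What does M06-2X/6-31G(d) make of the same saddle point? Its single point comes to a barrier of 24.7 kcal/mol in electronic energy above the separated molecules at M06-2X/6-31G(d)//B3LYP-D3(BJ)/def2-SVP in the gas phase. Its figure for the two sides is a reaction energy of -54.1 kcal/mol in electronic energy between the separate, relaxed molecules of the two sides at M06-2X/6-31G(d)//B3LYP-D3(BJ)/def2-SVP in the gas phase. Set against B3LYP-D3(BJ)/def2-SVP, M06-2X/6-31G(d)//B3LYP-D3(BJ)/def2-SVP raises the barrier, counted from the separated molecules, by 14.7 kcal/mol; both barriers are in electronic energy in the gas phase.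

The last question goes to ωB97M-V/def2-TZVP: what are its two numbers? The saddle point lies at a barrier of 21.6 kcal/mol in electronic energy above the separated molecules at ωB97M-V/def2-TZVP//B3LYP-D3(BJ)/def2-SVP in the gas phase. The two sides are separated by a reaction energy of -68.0 kcal/mol in electronic energy between the separate, relaxed molecules of the two sides at ωB97M-V/def2-TZVP//B3LYP-D3(BJ)/def2-SVP in the gas phase. Set against B3LYP-D3(BJ)/def2-SVP, ωB97M-V/def2-TZVP//B3LYP-D3(BJ)/def2-SVP raises the barrier, counted from the separated molecules, by 11.6 kcal/mol; both barriers are in electronic energy in the gas phase.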